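`COC(=O)C[C:8]#[C:5][CH2:9][O:7][C:6](C)=[CH2:4]>>COC(=O)C[C:8]([CH2:4][C:6](C)=[O:7])=[C:5]=[CH2:9]`

`C[C:6](=[CH2:4])[O:7][CH2:9][C:5]#[C:8]c1ccc(C#N)cc1>>C[C:6]([CH2:4][C:8](c1ccc(C#N)cc1)=[C:5]=[CH2:9])=[O:7]`

Each of the two reactions drawn here, read from left to right, is a propargyl Claisen-type [3,3]-sigmatropic rearrangement to an allene.

The (methoxycarbonyl)methyl member and the 4-cyanophenyl member share one reacting core, an ether. O7 links the methylene carbon C9 to the alkene carbon C6, which also carries a methyl group and is double-bonded to the terminal methylene carbon C4. C9 is attached to the alkyne carbon C5, whose triple bond runs to C8. In both reactions the bond C4-C8 forms and the bond O7-C9 breaks, and the reacting atoms form a ring of six atoms at the transition state. Around that ring the drawn bonds change as well: C6-O7 rises to a double bond, C9-C5 rises to a double bond, C4-C6 drops to a single bond, and C5-C8 goes from triple to double.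

The one group that is changed stands on C8, an atom that gains a bond. In the (methoxycarbonyl)methyl member, C8 carries a methylene unit bearing a methyl ester. In the 4-cyanophenyl member, C8 carries a benzene ring directly, with the cyano group para to that attachment. The ester and the cyano group themselves stand apart from the reacting atoms, and no bond within them changes. Each product is an allene with C5 at its centre, C9 as its terminal methylene and C8 at its other end. C8 keeps the varied group and holds C4, a methylene attached to C6, the carbonyl carbon of a methyl ketone.

Each structure is the one optimised in the gas phase, with the solvent model added by a single-point calculation; the numbers compared are electronic energies at B3LYP-D3(BJ)/def2-SVP; gaps of 1.0 kcal/mol or less are left uncalled; either member's barrier starts from the reactant at its lowest located minimum.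

The (methoxycarbonyl)methyl member's barrier stands at 25.3 kcal/mol and the 4-cyanophenyl member's at 28.2 kcal/mol in the gas phase; the gap is 2.9 kcal/mol, and the lower barrier is the (methoxycarbonyl)methyl member's.

In a conductor-like polarizable continuum model of toluene the calculation gives 25.8 kcal/mol for the (methoxycarbonyl)methyl member and 28.0 kcal/mol for the 4-cyanophenyl member: the (methoxycarbonyl)methyl member has the lower barrier, by 2.2 kcal/mol.

From the gas phase to the conductor-like model of toluene the (methoxycarbonyl)methyl member's barrier moves by +0.5 kcal/mol and the 4-cyanophenyl member's by -0.2 kcal/mol: the gap (the 4-cyanophenyl member's barrier less the (methoxycarbonyl)methyl member's) goes from +2.9 kcal/mol to +2.2 kcal/mol and so moves by 0.7 kcal/mol.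

Taking the counted pairs of the class together, 100 pairs of 73 reactions, the same change of medium moves a barrier by 0.2 kcal/mol in the median and a pair's gap by 0.2 kcal/mol, sizes without sign; eight of ten gaps move by 0.4 kcal/mol or less; 77 of the pairs have a gap that is called in the gas phase: in the conductor-like model of toluene the order is kept in 77 of these, turned round in none and too close to call in none; the class's count takes in this pair too.

For a further pair of this class, carry the gap over from the gas phase to the conductor-like model of toluene unchanged and allow 0.4 kcal/mol, which covers eight cases of ten; the barriers themselves move no further in this class: 0.2 kcal/mol in the median against 0.2 kcal/mol; the 0.4 kcal/mol comes from the spread of the gaps' moves and says nothing of the error of the continuum model.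

Here the gap moves by 0.7 kcal/mol, which is beyond the allowance of 0.4 kcal/mol; the order of the two holds, with the (methoxycarbonyl)methyl member the lower in the gas phase as in the conductor-like model of toluene.

How often such an estimate holds was counted on some computed cases of the class; for further cases it may hold less often.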